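In `[CH2:7]=[S+:8][O-:4].O=C(C(F)(F)F)[C:6]1=[CH:2]CCC1>>O=C(C(F)(F)F)[C@@:6]12CCC[C@@H:2]1[CH2:7][S:8][O:4]2`, two bonds have to be made, C7-C2 and O4-C6, and no atom pair has to be parted outright. The step drawn here, read from left to right, is a 1,3-dipolar cycloaddition of a sulfine (a thiocarbonyl oxide) to an alkene. The ring that holds the reacting double bond sits under the dipole's middle atom, and the group on that ring's reacting carbon points away from that atom. On the left stands the sulfine: C7 is a methylene carbon doubly bonded to S8, which carries the formal positive charge, and O4, singly bonded to S8, carries the formal negative charge. Its partner is a ketone whose carbonyl carbon bears a trifluoromethyl group on one side and C6 of a five-membered carbocycle on the other. Within that carbocycle C6 is doubly bonded to C2, C2 carries one hydrogen, and three methylene groups link C2 round to C6. On the right stands one neutral bicyclic molecule. C7-C2 joins the methylene end of the dipole to the ring carbon that carries hydrogen, and O4-C6 joins the oxygen end to the ring carbon that carries the ketone group. C7-S8 drops to a single bond, and C2-C6 drops to a single bond. The new five-membered ring holds C6, O4, S8, C7 and C2, and it shares C2-C6 with the carbocycle. S8 bears two single bonds and no formal charge. Both ring-fusion carbons, C2 and C6, are drawn with a defined configuration. One set of geometries, optimised at B3LYP-D3(BJ)/def2-SVP, serves both levels; a reaction energy is the difference between the separate, relaxed molecules of the two sides; the energies are electronic, in the gas phase. This step's reaction energy reads -42.9 kcal/mol at B3LYP-D3(BJ)/def2-SVP and -23.6 kcal/mol at B3LYP-D3(BJ)/def2-TZVP: the reaction energy shifts by +19.3 kcal/mol. Among the 512 steps counted for this class, the same change of level shifts the reaction energy by +18.3 kcal/mol in the median, by +17.3 kcal/mol to +19.8 kcal/mol in eight of ten; this step, not one of those counted, lies inside that span. Given a further step of the class, add 18.3 kcal/mol to the value at B3LYP-D3(BJ)/def2-SVP, and the result estimates that step's reaction energy at B3LYP-D3(BJ)/def2-TZVP; 1.5 kcal/mol is the margin (how far that span reaches from its median); the margin is on the shift between the two levels alone, not on how accurate either level is. For this step the rule yields -42.9 kcal/mol plus 18.3 kcal/mol, that is -24.6 kcal/mol; the calculation at B3LYP-D3(BJ)/def2-TZVP has -23.6 kcal/mol, 1.0 kcal/mol away, inside the margin. For steps of this kind the more reliable ωB97M-V/def2-TZVP puts the reaction energy about 10 kcal/mol lower than B3LYP-D3(BJ)/def2-TZVP does, which would make it about -34 kcal/mol for this step.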